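We begin at the reactant end, with both molecules on the board as drawn: `C[N+:4](=[CH2:6])[N-:2]C(=O)C(F)(F)F.C[Se][CH:9]=[CH2:8]>>C[Se][C@@H:9]1[CH2:6][N:4](C)[N:2](C(=O)C(F)(F)F)[CH2:8]1`.

The step drawn here, read from left to right, is a 1,3-dipolar cycloaddition of an azomethine imine to an alkene.

Let us read the left-hand side slowly. One molecule is a chain of three atoms, C6, N4 and N2. C6 is a methylene carbon, double-bonded to N4. N4 carries the formal positive charge and a methyl group. N2 carries the formal negative charge and a carbonyl group, which in turn bears the trifluoromethyl group. The other molecule is the alkene: C8 is its terminal methylene carbon, and C9 carries one hydrogen and the methylseleno group.

Two bonds form. C6-C9 closes between the methylene carbon of the chain and the carbon bearing selenium, and N2-C8 closes between the negatively charged nitrogen and the terminal carbon of the alkene. C6-N4 drops to a single bond, and C9-C8 drops to a single bond as well. The product as drawn holds a five-membered ring, with three ring atoms from the chain and two from the alkene, and it carries no formal charges. The nitrogen-nitrogen bond stays in place and becomes a ring bond.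

Several things are open now, and we take each one up where the path reaches it. We need our conventions on the board: here the level is B3LYP-D3(BJ)/def2-SVP in the gas phase, energies are told in electronic energy and a barrier is measured from the complex of the two partners, save where something else is named. The bond orders are of Wiberg's kind, in the IAO basis. The path has a single stage.

Now we walk along the path from the reactant end. Two pairs of atoms hold our attention, C6 with C9 and N2 with C8, and at 25% of the stretch of the path in which the bonds change, the electronic energy at B3LYP-D3(BJ)/def2-SVP in the gas phase is 10.2 kcal/mol above the complex of the two partners, with C6-C9 at 2.55 Å (bond order 0.13), N2-C8 at 2.42 Å (0.12).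

Where on the path does the transition state lie? The transition state lies at 47% of the stretch of the path in which the bonds change.

How high does it stand? The calculation gives a 14.2 kcal/mol barrier in electronic energy above the complex of the two partners at B3LYP-D3(BJ)/def2-SVP in the gas phase, alongside a 17.2 kcal/mol barrier in electronic energy above the complex of the two partners at ωB97M-V/def2-TZVP//B3LYP-D3(BJ)/def2-SVP in the gas phase.

How far have the two forming bonds come at the transition state? At the transition state the two forming bonds stand, on average, at 35% of their change in bond order; under 40% counts as early and over 60% as late, so it is early; the per cent of the stretch measures something else, the place on the way.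

We return to the same two pairs, C6 with C9 and N2 with C8, and at 51% of the stretch of the path in which the bonds change, the electronic energy at B3LYP-D3(BJ)/def2-SVP in the gas phase is 14.0 kcal/mol above the complex of the two partners, with C6-C9 at 2.16 Å (bond order 0.43), N2-C8 at 2.19 Å (0.34).

From the point at 51% of that stretch the energy has 47.4 kcal/mol yet to fall to the minimum at the product end of the path. The step as a whole comes out at a reaction energy of -33.4 kcal/mol in electronic energy between the minima at the two ends of the path at B3LYP-D3(BJ)/def2-SVP in the gas phase.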